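Let us start with what the forecaster had on its board. It could see the structures and the bonds that change, and it could see no number of the calculation. We draw the same thing here: `[CH3:3][OH:4].COC(OC)[C:8](C1CC1)=[O:9]>>[CH2:3]=[O:4].COC(OC)[C@H:8](C1CC1)[OH:9]`.

As drawn, from left to right, this step is an uncatalysed transfer of two hydrogens from an alcohol to a carbonyl group.

Partner A is `[CH3:3][OH:4]`, which bears H3, H4, C3 and O4, and partner B is `COC(OC)[C:8](=[O:9])C1CC1`, which bears C8 and O9.

Let us read the drawing slowly. C3 carries H3 and O4, and O4 carries H4. C8 is the carbonyl carbon, bonded to O9, to a cyclopropyl ring and to a carbon that bears two methoxy groups. H3 leaves C3 for C8, and H4 leaves O4 for O9. So two bonds form, H3-C8 and H4-O9, and two break, H3-C3 and O4-H4. In the same step C3-O4 rises to a double bond and C8-O9 drops to a single bond.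

What did the forecaster make of this? The forecaster reasoned that no metal or acid would hold the two oxygens together. It reasoned that the charge separation as the hydride passes from C3 to C8 would have to be relieved by the proton shift alone. The forecaster expected the hydride to have a hard passage between two carbons pyramidalizing in opposite senses. It expected the proton to be squeezed between the two oxygens. The forecaster thought the two alkoxy groups on the acetal carbon would make the carbonyl more electrophilic and help a little. The forecaster reasoned that the product side would lie above the reactant complex. That should make the transition state late, with the new bonds fairly well formed. The forecaster pictured H3 already close to C8 and the O4-H4 bond substantially stretched, with H4 closer to O9 than to O4. The forecaster concluded with one figure for the barrier and with a late transition state.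

Now we turn to the calculation, and we begin with the hydrogen travelling between the two carbons. Partner A begins with an H3-C3 distance of 1.11 Å at the reactant end of the path, and the optimised transition state has an H3-C3 distance of 1.34 Å at the transition state. On the receiving carbon we find an H3-C8 distance of 1.33 Å. The forecast of 1.40 Å for H3-C8 is 0.07 Å longer than the calculated value and counts as a hit.

Next we take the hydrogen travelling between the two oxygens. The path opens with an O4-H4 distance of 0.97 Å at the reactant end of the path, and the transition state has an O4-H4 distance of 1.23 Å at the transition state. The forecast of 1.20 Å for O4-H4 is 0.03 Å shorter than the calculated value and counts as a hit. On the receiving oxygen we read an H4-O9 distance of 1.15 Å.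

Where on the path does this structure stand? For that question we need bond orders, and charges are IAO charges and bond orders are Wiberg bond orders in the IAO basis, at B3LYP-D3(BJ)/def2-SVP. The bond order of H3-C8 at the transition state, 0.46, and that of H4-O9, 0.48, are about the same. Among the two bonds that break, the bond order of H3-C3 at the transition state, 0.46, is larger than that of O4-H4, 0.39. The four forming and breaking bonds have made 53% of their change in bond order on average at the transition state. The blind forecast that the transition state would be late does not hold: this is a central transition state. Along the path the bonds change in one stage, and along the path H4-O9 and H3-C8 change together.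

Let us put energies on the board now, and barriers are counted from the complex of the two partners; unless something else is named they are given in free energy (harmonic, 1 M), in the gas phase, at PBE0-D3(BJ)/def2-TZVP//B3LYP-D3(BJ)/def2-SVP. Reaching this geometry has its price. The electronic distortion energy of partner B at B3LYP-D3(BJ)/def2-SVP in the gas phase, 15.6 kcal/mol, is smaller than that of partner A, 53.0 kcal/mol. Against that cost we set an electronic interaction energy of -48.1 kcal/mol between the two distorted partners at the transition state at B3LYP-D3(BJ)/def2-SVP in the gas phase. Among the frontier orbitals, the gap from the HOMO of partner A to the LUMO of partner B at B3LYP-D3(BJ)/def2-SVP, 6.5 eV, is smaller than the gap from the HOMO of partner B to the LUMO of partner A at B3LYP-D3(BJ)/def2-SVP, 8.0 eV.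

For the step as a whole the calculation has a 12.1 kcal/mol reaction energy in free energy (harmonic, 1 M) between the minima at the two ends of the path at PBE0-D3(BJ)/def2-TZVP//B3LYP-D3(BJ)/def2-SVP in the gas phase.

That leaves the climb itself. Partway through the accounting we write down a 20.6 kcal/mol barrier in electronic energy above the separated molecules at B3LYP-D3(BJ)/def2-SVP in the gas phase. The number this discussion has been heading for is a 29.2 kcal/mol barrier in free energy (harmonic, 1 M) above the complex of the two partners at PBE0-D3(BJ)/def2-TZVP//B3LYP-D3(BJ)/def2-SVP in the gas phase. The blind forecast of 42.0 kcal/mol for the barrier in free energy (harmonic, 1 M) above the complex of the two partners at PBE0-D3(BJ)/def2-TZVP//B3LYP-D3(BJ)/def2-SVP in the gas phase lies 12.8 kcal/mol over the calculated value.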